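Student: What has to happen to the bonds in `COC(OC)[C:2]#[N+:3][CH-:7][C:5](C)=[C:9](C)[CH3:1]>>COC(OC)/[CH:2]=[N:3]/[CH:7]=[C:5](/C)[C:9](C)=[CH2:1]`?

Tutor: H1-C2 forms and H1-C1 breaks. As drawn, from left to right, this step is a [1,6] shift of hydrogen from a methyl group, cis to the dipole on the far carbon of the vinyl group, to the nitrile carbon of a C-vinyl nitrile ylide, giving a 2-azatriene. The reactant is drawn with a dimethoxymethyl group on C2, and C2 has a triple bond to N3, which carries a formal positive charge. N3 is joined to C7, which bears one hydrogen and a formal negative charge. C7 is joined to C5, which bears a methyl group and a double bond to C9. C9 bears a methyl group of its own beside C1, the methyl carbon that holds H1. In the product, C2 has the former H1 and the dimethoxymethyl group as its two substituents and a double bond to N3, and N3 and C7 carry no formal charge. C1 is a methylene end in the product: C1-C9 rises to a double bond. C5-C7 rises to a double bond, and C9-C5 drops to a single bond.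

Nothing was optimised in a solvent model: the gas-phase geometries are kept, and the energy in such a model is computed on them as they are; barriers are heights above the reactant at its lowest located minimum; one level serves throughout, B3LYP-D3(BJ)/def2-SVP, and the energies are electronic. This step's barrier is 12.6 kcal/mol in the gas phase and 14.1 kcal/mol in a conductor-like polarizable continuum model of acetonitrile; the shift with the change of medium is +1.5 kcal/mol. Looking at all 166 counted steps of this class, this change of medium moves the barrier by +1.2 kcal/mol in the median; +0.8 kcal/mol to +1.5 kcal/mol covers eight of ten steps; this step, itself not counted, lies at the upper edge of that span. If a further step of this class is in question, add 1.2 kcal/mol to the value in the gas phase, and the result estimates that step's barrier in the conductor-like model of acetonitrile; that estimate has a margin of 0.4 kcal/mol, the farthest that the span runs from its median; such a margin leaves the continuum model's own error aside. Worked through for this step, 12.6 kcal/mol plus 1.2 kcal/mol equals 13.8 kcal/mol; computed in the conductor-like model of acetonitrile, the barrier is 14.1 kcal/mol; the two lie 0.3 kcal/mol apart, inside the margin; the barrier in the gas phase, left as it is, lies 1.5 kcal/mol from the value computed in the conductor-like model of acetonitrile.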